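`N#CCC1(CC#N)CC[C:2](=[O+:8][O-:7])[CH2:6]C1`

A: H6-O7 has to form and H6-C6 has to break in `N#CCC1(CC#N)CC[C:2](=[O+:8][O-:7])[CH2:6]C1>>N#CCC1(CC#N)CC[C:2]([O:8][OH:7])=[CH:6]C1`.

B: What class of step is that, as drawn?

A: As drawn, from left to right, this step is a 1,4-shift of a hydrogen from the syn alkyl group of a carbonyl oxide to its end oxygen.

B: What else changes in the drawing, apart from the two bonds to H6?

A: C6-C2 rises to a double bond and C2-O8 drops to a single bond. O8 and O7 stay bonded to each other, and their formal charges are gone in the product. The six-membered carbon ring stays closed, and the two cyanomethyl groups stay on their ring carbon.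

B: Where do the energies of this step come from?

A: The saddle point and the minima on both sides were optimised at B3LYP-D3(BJ)/def2-SVP, and every other level here is a single point on those geometries.

B: Then two questions are open. How high is the barrier for moving H6 from C6 to O7 on the geometry's own level, and how far does the number differ on the others?

A: Here the level is B3LYP-D3(BJ)/def2-SVP in the gas phase, energies are told in electronic energy and a barrier is measured from the reactant at its lowest located minimum, save where something else is named. For the passage of H6, the calculation finds a 14.7 kcal/mol barrier above the reactant at its lowest located minimum, in electronic energy at B3LYP-D3(BJ)/def2-SVP in the gas phase.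

B: And the single points, taken in turn?

A: The first of them gives a 17.0 kcal/mol barrier above the reactant at its lowest located minimum, in electronic energy at B3LYP/6-31G(d)//B3LYP-D3(BJ)/def2-SVP in the gas phase. The second comes to a 17.2 kcal/mol barrier above the reactant at its lowest located minimum, in electronic energy at B3LYP-D3(BJ)/6-31G(d)//B3LYP-D3(BJ)/def2-SVP in the gas phase. The third yields a 16.2 kcal/mol barrier above the reactant at its lowest located minimum, in electronic energy at M06-2X/6-31G(d)//B3LYP-D3(BJ)/def2-SVP in the gas phase. The fourth brings a 15.8 kcal/mol barrier above the reactant at its lowest located minimum, in electronic energy at M06-2X/6-311+G(d,p)//B3LYP-D3(BJ)/def2-SVP in the gas phase. The fifth stands at a 16.2 kcal/mol barrier above the reactant at its lowest located minimum, in electronic energy at ωB97X-D/def2-TZVP//B3LYP-D3(BJ)/def2-SVP in the gas phase.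

B: Now the whole step, from the carbonyl oxide to the product with its new double bond. What energy separates the two ends?

A: The geometry's own level gives a -20.9 kcal/mol reaction energy between the reactant and the product, each at its lowest located minimum, in electronic energy at B3LYP-D3(BJ)/def2-SVP in the gas phase. The first single point yields a -17.8 kcal/mol reaction energy between the reactant and the product, each at its lowest located minimum, in electronic energy at B3LYP/6-31G(d)//B3LYP-D3(BJ)/def2-SVP in the gas phase. The second comes to a -17.4 kcal/mol reaction energy between the reactant and the product, each at its lowest located minimum, in electronic energy at B3LYP-D3(BJ)/6-31G(d)//B3LYP-D3(BJ)/def2-SVP in the gas phase. The third brings a -23.0 kcal/mol reaction energy between the reactant and the product, each at its lowest located minimum, in electronic energy at M06-2X/6-31G(d)//B3LYP-D3(BJ)/def2-SVP in the gas phase. The fourth stands at a -25.5 kcal/mol reaction energy between the reactant and the product, each at its lowest located minimum, in electronic energy at M06-2X/6-311+G(d,p)//B3LYP-D3(BJ)/def2-SVP in the gas phase. The fifth gives a -20.6 kcal/mol reaction energy between the reactant and the product, each at its lowest located minimum, in electronic energy at ωB97X-D/def2-TZVP//B3LYP-D3(BJ)/def2-SVP in the gas phase.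

B: Back to the barrier. How large is each shift, in the same order?

A: For the first single point, from B3LYP-D3(BJ)/def2-SVP to B3LYP/6-31G(d)//B3LYP-D3(BJ)/def2-SVP the barrier, counted from the reactant at its lowest located minimum, rises by 2.3 kcal/mol; both barriers are in electronic energy in the gas phase. For the second, from B3LYP-D3(BJ)/def2-SVP to B3LYP-D3(BJ)/6-31G(d)//B3LYP-D3(BJ)/def2-SVP the barrier, counted from the reactant at its lowest located minimum, rises by 2.5 kcal/mol; both barriers are in electronic energy in the gas phase. For the third, from B3LYP-D3(BJ)/def2-SVP to M06-2X/6-31G(d)//B3LYP-D3(BJ)/def2-SVP the barrier, counted from the reactant at its lowest located minimum, rises by 1.5 kcal/mol; both barriers are in electronic energy in the gas phase. For the fourth, from B3LYP-D3(BJ)/def2-SVP to M06-2X/6-311+G(d,p)//B3LYP-D3(BJ)/def2-SVP the barrier, counted from the reactant at its lowest located minimum, rises by 1.1 kcal/mol; both barriers are in electronic energy in the gas phase. For the fifth, from B3LYP-D3(BJ)/def2-SVP to ωB97X-D/def2-TZVP//B3LYP-D3(BJ)/def2-SVP the barrier, counted from the reactant at its lowest located minimum, rises by 1.5 kcal/mol; both barriers are in electronic energy in the gas phase.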